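`O=[N+]([O-])/[CH:1]=[CH:9]/[CH:3]=[CH2:6].O=C(C(F)(F)F)[CH:2]=[CH2:5]`

Look at the ring of six atoms in which everything happens: C1, C9, C3, C6, C2 and C5. The diene `O=[N+]([O-])/[CH:1]=[CH:9]/[CH:3]=[CH2:6]` brings four of them and carries its nitro group on C1. The alkene `O=C(C(F)(F)F)[CH:2]=[CH2:5]` brings C2 and C5, and C2 bears the trifluoroacetyl group. C6-C2 forms and C1-C5 forms, which closes the six-membered ring of `O=C(C(F)(F)F)[C@H:2]1[CH2:6][CH:3]=[CH:9][C@@H:1]([N+](=O)[O-])[CH2:5]1`. Inside the diene, C6-C3 drops to a single bond, C9-C1 drops to a single bond, and C3-C9 rises to a double bond. In the alkene, C2-C5 drops to a single bond. The saddle point is the endo one, with the diene s-cis.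

Now you ask how high the barrier is. Which barrier do you mean? In what kind of energy, and counted from where? A convention comes before any answer: the level is ωB97M-V/def2-TZVP//B3LYP-D3(BJ)/def2-SVP in the gas phase and the energies are given in electronic energy, unless something else is named; a barrier is counted from the separated molecules.

In that convention the saddle point has a 13.6 kcal/mol barrier in electronic energy above the separated molecules at ωB97M-V/def2-TZVP//B3LYP-D3(BJ)/def2-SVP in the gas phase. What does the zero-point energy do to it? You then read a 15.6 kcal/mol barrier in electronic energy with zero-point energy above the separated molecules at ωB97M-V/def2-TZVP//B3LYP-D3(BJ)/def2-SVP in the gas phase. The next kind on our way is the enthalpy, where the same saddle point shows a 14.6 kcal/mol barrier in enthalpy above the separated molecules at ωB97M-V/def2-TZVP//B3LYP-D3(BJ)/def2-SVP in the gas phase. And the free energy? Here the computed value is a 29.4 kcal/mol barrier in free energy (harmonic, 1 atm) above the separated molecules at ωB97M-V/def2-TZVP//B3LYP-D3(BJ)/def2-SVP in the gas phase.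

That figure treats every vibration as harmonic, and there is another way. In the treatment of low modes after Grimme, the entropy of each vibration lies between that of a harmonic oscillator and that of a free rotor, the softer the vibration the closer to the rotor, while zero-point energy and enthalpy stay harmonic. With it you get a 30.2 kcal/mol barrier in free energy (low modes after Grimme, 1 atm) above the separated molecules at ωB97M-V/def2-TZVP//B3LYP-D3(BJ)/def2-SVP in the gas phase. Which standard state do you want? Change that as well and the calculation gives a 28.3 kcal/mol barrier in free energy (low modes after Grimme, 1 M) above the separated molecules at ωB97M-V/def2-TZVP//B3LYP-D3(BJ)/def2-SVP in the gas phase.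

All of these share one starting point. From where else can you count? The two partners form a complex, and from it the climb is a 16.5 kcal/mol barrier in electronic energy above the complex of the two partners at ωB97M-V/def2-TZVP//B3LYP-D3(BJ)/def2-SVP in the gas phase. In free energy the same starting point leads to a 20.1 kcal/mol barrier in free energy (low modes after Grimme, 1 M) above the complex of the two partners at ωB97M-V/def2-TZVP//B3LYP-D3(BJ)/def2-SVP in the gas phase. How far apart do the two zeros lie at the level of the geometry? There, counted from the complex of the two partners the barrier in electronic energy at B3LYP-D3(BJ)/def2-SVP in the gas phase is 5.1 kcal/mol higher than counted from the separated molecules. Keep basis-set superposition in mind: with a double-zeta basis, partners that sit close use each other's basis functions, so the complex and the saddle point both come out a few kcal/mol too low relative to the separated molecules.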